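A: The groups around the reacting atoms stand plainly in the drawing: `N#Cc1cccc(-c2ccc[c:8](-[c:7]3[n:3][o:2][c:1](=O)[o:4]3)c2)c1>>N#Cc1cccc(-c2ccc[c:8]([N:3]=[C:7]=[O:4])c2)c1.O=[C:1]=[O:2]`. C7 sits in a five-membered ring, bonded there to N3 and O4, and outside the ring it carries C8, a carbon of a six-membered carbon ring.

B: What else is on that six-membered ring?

A: Both ring neighbours of C8 carry hydrogen, and a second six-membered carbon ring stands meta to C8. That second ring bears the cyano group, meta to the link between the two rings.

B: And the rest of the five-membered ring?

A: N3 is bonded to O2, O2 to C1, and C1 to O4, which closes the ring. C1 also bears a carbonyl oxygen, so the ring is a dioxazolone.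

B: Now compare the two sides of the arrow. Where has the aryl group gone?

A: On the product side C8 stands on N3, so C8-N3 forms and C8-C7 breaks. The aryl group has passed from carbon to nitrogen.

B: That needs the ring opened.

A: It does: N3-O2 breaks and C1-O4 breaks, and the ring falls into two molecules. C7 keeps N3 and O4 and ends as the carbon of the isocyanate group. C1 keeps O2 and its carbonyl oxygen and leaves as carbon dioxide.

B: What happens to the bonds that survive?

A: C7-O4 rises to a double bond, and O2-C1 rises to a double bond. That makes one bond formed, three broken and two raised in order, all in the same step.

B: Does anything change at the cyano group?

A: Nothing does: the cyano group and both six-membered rings come through with their bonds as drawn.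

B: How high is the saddle point of this step?

A: Each number in a solvent rests on single points at the gas-phase geometries, in electronic energy at B3LYP-D3(BJ)/def2-SVP, and is set against the gas phase; the barrier is counted from the minimum at the reactant end of the path; up to 0.5 kcal/mol counts as about the same. The calculation gives a barrier of 42.3 kcal/mol in the gas phase.

B: For acetonitrile, the conductor-like model lowers the barrier by 0.5 kcal/mol; SMD lowers it by 0.6 kcal/mol: the first counts as about the same as in the gas phase.

A: For toluene, the conductor-like model lowers the barrier by 0.3 kcal/mol; SMD lowers it by 0.2 kcal/mol: both count as about the same as in the gas phase.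

B: Between the two solvents in the conductor-like model the barrier differs by 0.2 kcal/mol, which counts as about the same.

A: By charge is meant the IAO charge. The labelled atoms are C8 of the aryl group and C7, N3, O2, C1 and O4 of the drawn dioxazolone; at them C8-N3 forms, C8-C7, N3-O2 and C1-O4 break, and C7-O4 and O2-C1 rise to double bonds.

B: At the transition state the labelled atoms bear 0.36 e more charge, signs aside, than at the reactant end of the path.

A: Of every 100 steps computed alike whose labelled atoms bear over 0.10 e more charge, signs aside, at the transition state, acetonitrile in the conductor-like model lowers the barrier in 62, leaves it about the same in 21 and raises it in 17: this step is one of the 21 with about the same barrier; in SMD acetonitrile lowers this step's barrier.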